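In `O[c:2]1[n:5][nH][c:1](O)[cH:9]1` the two ring carbons C1 and C2 each bear a hydroxy group, and the carbon C9 that lies between them carries a hydrogen. C2 is bonded to the ring nitrogen N5, which has no hydrogen; its neighbour, the second ring nitrogen, carries one and is bonded to C1. The five-membered ring is thus closed by two adjacent nitrogen atoms. In the product `O[C:2]1=[CH:9][C:1]2(O)N[N:5]12` a bond C1-N5 forms across this ring, so that C1, N5 and the hydrogen-bearing nitrogen make up a ring of three atoms joined to a ring of four. In the drawing of the product C1 has four single bonds, its hydroxy group among them, and C2-C9 is a double bond. At the saddle point the reacting atoms C1 and N5 form a ring of three atoms with the bridging nitrogen.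

How high is the barrier to this closure, and by how much does the number move when the level is changed while the geometries are kept? A convention for the energies comes first: the level is B3LYP-D3(BJ)/def2-SVP in the gas phase and the energies are given in electronic energy, unless something else is named; a barrier is counted from the minimum at the reactant end of the path. The saddle point and the minima on both sides were optimised at that level, and each of the other levels enters as a single point on these structures.

The shifts are taken up ahead of the barriers themselves. For the dispersion term the calculation gives a separate statement: at B3LYP-D3(BJ)/def2-SVP, in electronic energy, the D3(BJ) dispersion term moves the barrier, counted from the minimum at the reactant end of the path, by 0.4 kcal/mol, which counts as about the same. For the change of level, the calculation finds that going from B3LYP-D3(BJ)/def2-SVP to M06-2X/def2-TZVP//B3LYP-D3(BJ)/def2-SVP, in electronic energy in the gas phase, lowers the barrier, counted from the minimum at the reactant end of the path, by 3.4 kcal/mol.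

With the shifts stated, the barriers can be set side by side; according to the calculation, the barrier in electronic energy above the minimum at the reactant end of the path in the gas phase, always with the saddle point and the minima on both sides as optimised at B3LYP-D3(BJ)/def2-SVP, comes to 87.8 kcal/mol at B3LYP-D3(BJ)/def2-SVP, 87.4 kcal/mol at B3LYP/def2-SVP and 84.3 kcal/mol at M06-2X/def2-TZVP.

How do the two ends of the path compare in energy? At the geometry's own level the calculation gives a reaction energy in electronic energy between the minima at the two ends of the path at B3LYP-D3(BJ)/def2-SVP in the gas phase that comes to 79.9 kcal/mol. Next comes a reaction energy in electronic energy between the minima at the two ends of the path at B3LYP/def2-SVP//B3LYP-D3(BJ)/def2-SVP in the gas phase that comes to 79.5 kcal/mol. The third level gives a reaction energy in electronic energy between the minima at the two ends of the path at M06-2X/def2-TZVP//B3LYP-D3(BJ)/def2-SVP in the gas phase that comes to 74.0 kcal/mol.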